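The ring of six reacting atoms at the saddle point of `C[CH:5](C)[CH2:4]/[N:7]=[CH:9]\[NH2:8]>>C[CH2:5]C.[H]/[N:8]=[CH:9]/[N:7]=[CH2:4]` runs through H8, N8, C9, N7, C4 and C5. The drawn reactant carries an amino group on C9, and C9 is double-bonded to N7. N7 bears the methylene carbon C4, whose neighbour C5 carries two methyl groups. On the product side, C5 has become the middle carbon of a three-carbon chain with H8 attached. The other fragment is the open chain N8, C9, N7, C4, with a double bond at each end. H8 leaves N8 and arrives on C5, so N8-H8 breaks and C5-H8 forms. C5-C4 breaks in the same step. Along the remaining atoms, N8-C9 rises to a double bond, C9-N7 drops to a single bond and C4-N7 rises to a double bond.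

The saddle point and the minima on both sides were optimised at B3LYP-D3(BJ)/def2-SVP in the gas phase, and the three other levels discussed here are single points on those structures. The discussion is confined to this one saddle point and its two minima. How high is the barrier to this step, what reaction energy belongs to it, and how far do those numbers differ from level to level?

Energies are given in electronic energy at B3LYP-D3(BJ)/def2-SVP in the gas phase, unless something else is named, and a barrier is counted from the minimum at the reactant end of the path. For this step the calculation gives a barrier in electronic energy above the minimum at the reactant end of the path at B3LYP-D3(BJ)/def2-SVP in the gas phase that comes to 64.8 kcal/mol. Beside that barrier stands a 25.1 kcal/mol reaction energy in electronic energy between the minima at the two ends of the path at B3LYP-D3(BJ)/def2-SVP in the gas phase.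

Next comes B3LYP/def2-SVP, a single point with the dispersion term left out. On those structures the computed step has a barrier in electronic energy above the minimum at the reactant end of the path at B3LYP/def2-SVP//B3LYP-D3(BJ)/def2-SVP in the gas phase that comes to 66.0 kcal/mol. Alongside it stands a 23.3 kcal/mol reaction energy in electronic energy between the minima at the two ends of the path at B3LYP/def2-SVP//B3LYP-D3(BJ)/def2-SVP in the gas phase. What does the dispersion term do to the barrier? At B3LYP-D3(BJ)/def2-SVP, in electronic energy, the D3(BJ) dispersion term lowers the barrier, counted from the minimum at the reactant end of the path, by 1.2 kcal/mol.

Two single points remain, and each carries a different functional and a different basis set from the level of the geometry. The first of them yields a barrier in electronic energy above the minimum at the reactant end of the path at M06-2X/def2-TZVP//B3LYP-D3(BJ)/def2-SVP in the gas phase that comes to 69.9 kcal/mol. With it comes a 26.7 kcal/mol reaction energy in electronic energy between the minima at the two ends of the path at M06-2X/def2-TZVP//B3LYP-D3(BJ)/def2-SVP in the gas phase. Set against B3LYP-D3(BJ)/def2-SVP, M06-2X/def2-TZVP//B3LYP-D3(BJ)/def2-SVP raises the barrier, counted from the minimum at the reactant end of the path, by 5.1 kcal/mol, both in electronic energy in the gas phase.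

The remaining single point yields a barrier in electronic energy above the minimum at the reactant end of the path at ωB97M-V/def2-TZVP//B3LYP-D3(BJ)/def2-SVP in the gas phase that comes to 70.5 kcal/mol. Its companion is a 25.5 kcal/mol reaction energy in electronic energy between the minima at the two ends of the path at ωB97M-V/def2-TZVP//B3LYP-D3(BJ)/def2-SVP in the gas phase. Set against B3LYP-D3(BJ)/def2-SVP, ωB97M-V/def2-TZVP//B3LYP-D3(BJ)/def2-SVP raises the barrier, counted from the minimum at the reactant end of the path, by 5.7 kcal/mol, both in electronic energy in the gas phase.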